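The question: for the step `c1ccc([N-:8][N+:2]#[CH:9])cc1.c1coc([C:3]#[N:5])n1>>c1ccc(-[n:8]2[n:2][cH:9][n:5][c:3]2-c2ncco2)cc1`, which bonds change between which atoms, how high is its barrier, and what margin goes with an estimate for a further step of its class?

As drawn, from left to right, this step is a 1,3-dipolar cycloaddition of a nitrile imine to a nitrile.

Two new bonds have to be made, C9-N5 and N8-C3, and none has to be broken outright. C9-N2 and N5-C3 are drawn triple in the reactants and double in a Kekulé form of the product ring. The nitrile imine `[CH:9]#[N+:2][N-:8]c1ccccc1` is a chain of three reacting atoms. C9, at one end of the chain, carries a single hydrogen and is triply bonded to N2, the central atom, which holds the formal positive charge. N8, at the other end, holds the formal negative charge and bears a phenyl ring. The nitrile `[N:5]#[C:3]c1ncco1` is an oxazole with a cyano group. C3 is attached to the ring carbon that stands between the ring oxygen and the ring nitrogen, and N5 is the terminal atom of the cyano group, with no other substituent. The product is a neutral triazole, a new five-membered ring of N8, N2, C9, N5 and C3, with the phenyl ring on N8, the oxazole on C3 and the hydrogen on C9; both formal charges are gone.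

In this class two molecules meet at the saddle point; level, geometries and harmonic frequencies: B3LYP-D3(BJ)/def2-SVP; ideal gases, 298.15 K, 1 atm each; barriers count from the separated molecules. Zero-point energy, thermal enthalpy and entropy all change on the way up; the first two changes, and minus the temperature times the third, make the electronic barrier a free energy of activation. This step's barrier is 3.8 kcal/mol in electronic energy and 16.3 kcal/mol in free energy: a correction of +12.5 kcal/mol. At the saddle point the two partners travel and tumble as one body; the free motion that is lost shows in the entropy term, +12.1 kcal/mol by itself. In the 39 steps counted for this class the median correction is +13.2 kcal/mol, four in five from +12.2 kcal/mol to +14.0 kcal/mol; this step's correction lies inside that range. The rule to carry over: electronic barrier plus 13.2 kcal/mol gives the barrier in free energy, within 1.0 kcal/mol for at least four in five counted steps. 3.8 kcal/mol plus 13.2 kcal/mol makes 17.0 kcal/mol; computed: 16.3 kcal/mol; the gap, 0.7 kcal/mol, lies inside the margin.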